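Which way round does this azide add to this alkene, and how high is the barrier each way?

Good question, and we can begin with the drawings, before any energy comes in. The azide is `Fc1ccc([N:2]=[N+:8]=[N-:6])cc1`. Look at its three nitrogens in turn: N2 carries the aryl ring with the para fluorine, N8 stands in the middle, and N6 is the bare terminal nitrogen. The alkene is `N#C[C:5](C#N)=[CH2:4]`. Its two ends look quite different: C5 carries two cyano groups, while C4 is a methylene end with two hydrogens.

The two ends of the azide have to bond to the two ends of the alkene, so there are two ways of pairing them. The first is the substituted carbon at terminal nitrogen path, `Fc1ccc([N:2]=[N+:8]=[N-:6])cc1.N#C[C:5](C#N)=[CH2:4]>>N#C[C:5]1(C#N)[N:6]=[N:8][N:2](c2ccc(F)cc2)[CH2:4]1`, where N2-C4 and N6-C5 form. The second is the substituted carbon at substituted nitrogen path, `Fc1ccc([N:2]=[N+:8]=[N-:6])cc1.N#C[C:5](C#N)=[CH2:4]>>N#C[C:5]1(C#N)[N:2](c2ccc(F)cc2)[N:8]=[N:6][CH2:4]1`, where N2-C5 and N6-C4 form. On both paths two new bonds form, and C4-C5 and N2-N8 each drop to a single bond. Both products are five-membered rings holding three nitrogens and two carbons. They differ in which ring carbon is joined to the aryl-bearing nitrogen.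

Now try to think ahead from the structures, as a forecaster did. The forecaster reasoned that the two cyano groups would make the alkene an excellent acceptor. It reasoned that N2 would be the nucleophilic end of the azide. It expected the empty orbital of the alkene to be polarised toward C4, because attack there would place negative charge on C5 beside both cyano groups. The forecaster judged that N2 should pair with C4 and N6 with C5. It thought that the other pairing would be disfavoured as well, since the aryl-bearing N2 would have to bond to the dicyano carbon C5. The forecaster expected that the substituted carbon at terminal nitrogen path would have the lower barrier, and it expected a clear gap between the two.

A word on the energies: energies are given in electronic energy at ωB97M-V/def2-TZVP//B3LYP-D3(BJ)/def2-SVP in the gas phase and a barrier is counted from the separated molecules, unless something else is named. On the order of the two barriers, the blind forecast that the substituted carbon at terminal nitrogen path would have the lower barrier holds: the barrier in electronic energy above the separated molecules at ωB97M-V/def2-TZVP//B3LYP-D3(BJ)/def2-SVP in the gas phase on the substituted carbon at terminal nitrogen path, 15.3 kcal/mol, is lower than that on the substituted carbon at substituted nitrogen path, 17.3 kcal/mol. The blind forecast of 4.0 kcal/mol for the gap by which the substituted carbon at terminal nitrogen path would lie below the other, both barriers taken in electronic energy above the separated molecules at ωB97M-V/def2-TZVP//B3LYP-D3(BJ)/def2-SVP in the gas phase, came out 2.0 kcal/mol too large, which counts as a hit.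

Let us now walk along each path to its saddle point, one new bond at a time. By bond order is meant the Wiberg bond order in the IAO basis, by charge the IAO charge, at B3LYP-D3(BJ)/def2-SVP. Take the pairing of N2 with C4 and N6 with C5 to start with. The computed bond orders tell us how far each new bond has come: N2-C4 has made 48% of its change in bond order at the transition state of the substituted carbon at terminal nitrogen path, while N6-C5 has made 26% of its change in bond order. Turning to the pairing of N2 with C5 and N6 with C4, the calculation finds that N2-C5 has made 23% of its change in bond order at the transition state of the substituted carbon at substituted nitrogen path, and that N6-C4 has made 51% of its change in bond order. N6-C4 is further along than N2-C5 at the transition state of the substituted carbon at substituted nitrogen path. Where do the two saddle points stand along their paths? The transition state is early in both paths.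

With both saddle points in view, we can state the result plainly. In the calculation, the substituted carbon at terminal nitrogen path is favoured over the substituted carbon at substituted nitrogen path, of the paths computed, and the barrier in electronic energy above the separated molecules at ωB97M-V/def2-TZVP//B3LYP-D3(BJ)/def2-SVP in the gas phase of the substituted carbon at substituted nitrogen path lies 2.0 kcal/mol above that of the substituted carbon at terminal nitrogen path. That verdict belongs to ωB97M-V/def2-TZVP, and you should keep in mind that the levels tried are split on the path they name. For comparison, the barrier in electronic energy above the separated molecules at B3LYP-D3(BJ)/def2-SVP in the gas phase on the substituted carbon at terminal nitrogen path, 10.7 kcal/mol, and that on the substituted carbon at substituted nitrogen path, 10.2 kcal/mol, are about the same.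

What about the two products? The reaction energy in electronic energy between the separate, relaxed molecules of the two sides at ωB97M-V/def2-TZVP//B3LYP-D3(BJ)/def2-SVP in the gas phase on the substituted carbon at terminal nitrogen path, -20.2 kcal/mol, and that on the substituted carbon at substituted nitrogen path, -20.0 kcal/mol, are about the same.

That leaves the transition states themselves, so let us look at where the charge sits, atom by atom. Begin with the aryl-bearing nitrogen: the charge on N2 at the transition state of the substituted carbon at terminal nitrogen path, -0.13 e, and that at the transition state of the substituted carbon at substituted nitrogen path, -0.15 e, are about the same. The alkene carbons come next, with -0.18 e on C4 at the transition state of the substituted carbon at terminal nitrogen path and -0.13 e on C5. Across the fork, C4 and C5 have -0.21 e on C4 at the transition state of the substituted carbon at substituted nitrogen path and -0.09 e on C5. At the other end of the azide, the charge on N6 at the transition state of the substituted carbon at terminal nitrogen path, -0.08 e, is more positive than that at the transition state of the substituted carbon at substituted nitrogen path, -0.13 e.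

Does the barrier go with the charge on N6 at the transition state?

In this pair the lower barrier in electronic energy above the separated molecules at ωB97M-V/def2-TZVP//B3LYP-D3(BJ)/def2-SVP in the gas phase goes with the less negative charge on N6 at the transition state.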